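Consider the reaction `C[O:2][CH2:3]C.N[CH:5](O)[OH:4]>>N[C:5](O)=[O:4].C[OH:2].C[CH3:3]`, in which an ether and an aminated diol give three products. How high is the barrier, and how long are the five forming and breaking bonds at the saddle point? The convention for the answer is this: barriers are counted from the separate reactants, each as the data set optimised it on its own; unless something else is named they are given in electronic energy, in the gas phase, at B3LYP-D3/TZVP. Bond orders and charges are ours, at B3LYP-D3(BJ)/def2-SVP on the geometries of the RGD1 data set; the energies are that set's own, at B3LYP-D3/TZVP; the set assigned the saddle point to this reaction with a trained classifier, and it reports no path followed from it at a DFT level.

Which bonds change? The drawn structures tell it. In the reactants, C5 carries H5, an amino group and two hydroxyl groups, one of which is O4 with H4. The ether has O2 between a methyl group and the methylene carbon C3. In the products, the former H5 sits on C3 and the former H4 sits on O2. So H5-C3 forms and H4-O2 forms, while C5-H5 breaks, O4-H4 breaks and C3-O2 breaks. C5-O4 rises to a double bond.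

What shape does the saddle point have? The reacting atoms H5, C3, O2, H4, O4 and C5 make a ring of six atoms, so both hydrogens can change partners within one arrangement.

How high would one put the barrier from the structures alone? The forecaster reasoned that H5 would go to C3 with hydride-like character. It reasoned that the amino group and the second hydroxyl group should steady the positive character arising at C5. The forecaster judged that a plain ether carbon should be a poor acceptor for such a hydrogen, and it expected the proton relay and the groups on C5 to ease the cost only in part.

For this case the calculation gives a barrier in electronic energy at B3LYP-D3/TZVP in the gas phase (above the separate reactants, each as the data set optimised it on its own) that comes to 68.8 kcal/mol. On the height of the barrier: the blind forecast of 42.0 kcal/mol for the barrier in electronic energy at B3LYP-D3/TZVP in the gas phase (above the separate reactants, each as the data set optimised it on its own) came out 26.8 kcal/mol too low.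

What does the product side look like in energy? The calculation gives a reaction energy in electronic energy at B3LYP-D3/TZVP in the gas phase (between the molecules of the two sides, each as the data set optimised it on its own) that comes to -15.7 kcal/mol. For the back reaction it gives a reverse barrier of 84.5 kcal/mol in electronic energy at B3LYP-D3/TZVP in the gas phase (above the separate products, each as the data set optimised it on its own).

How far should the transfer of H5 have come at the saddle point? The forecaster expected the hydrogen to lie roughly between its two carbons, and it expected C5-H5 to be stretched accordingly.

The saddle point shows C5-H5 at 1.19 Å at the transition state and H5-C3 at 1.59 Å. On the length of the breaking carbon-hydrogen bond: the forecast of 1.35 Å for C5-H5 came out 0.16 Å too long.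

What of the ether bond? The forecaster thought that its cleavage should be the hardest part of the step, so it expected C3-O2 to be well extended at the saddle point.

The calculation places C3-O2 at 2.24 Å. On this length: the forecast of 2.05 Å for C3-O2 came out 0.19 Å too short.

Where does the proton stand? The saddle point has O4-H4 at 1.02 Å and H4-O2 at 1.55 Å.

How do the bonds compare in the share of their change? A word on the measures: the charges are IAO charges and the bond orders are of Wiberg's kind, in the IAO basis, at B3LYP-D3(BJ)/def2-SVP on the data set's geometries. On the ether bond and the hydrogen leaving C5: C3-O2 has made 62% of its change in bond order at the transition state, and C5-H5 has made 28% of its change in bond order. Set against each hydrogen transfer, C3-O2 is further along than H5-C3 at the transition state, and at the transition state, C3-O2 is further along than O4-H4. Over all five bonds, the several forming and breaking bonds have made 33% of their change in bond order on average at the transition state, and the transition state is early.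

The answer: a barrier of 68.8 kcal/mol in electronic energy at B3LYP-D3/TZVP in the gas phase (above the separate reactants, each as the data set optimised it on its own); H5-C3 at 1.59 Å and H4-O2 at 1.55 Å and C5-H5 at 1.19 Å and O4-H4 at 1.02 Å and C3-O2 at 2.24 Å at the transition state.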